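Two new bonds have to be made in `COc1cccc(/[C:5](C)=[S+:1]/[O-:2])c1.FC(F)(F)[C:9]#[CH:8]>>COc1cccc([C@:5]2(C)[S:1][O:2][C:9](C(F)(F)F)=[CH:8]2)c1`: C5-C8 and O2-C9. Nothing has to be broken outright. C5-S1 drops to a single bond, and C8-C9 drops to a double bond.

On the left side, C5 carries a methyl group and the methoxyphenyl ring and is double-bonded to S1. S1 carries the formal plus charge, and O2 on the sulfur carries the formal minus charge. In the alkyne, C8 is the end with the hydrogen and C9 is the end with the trifluoromethyl group. So C5 joins the hydrogen-bearing end and O2 joins the trifluoromethyl end. The drawn product has a five-membered ring made of C5, S1, O2, C9 and C8, with no formal charges left, and C5 now has four different neighbours.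

The step drawn here, read from left to right, is a 1,3-dipolar cycloaddition of a sulfine (a thiocarbonyl oxide) to an alkyne.

The saddle point of this step and the minima on both sides were optimised at B3LYP-D3(BJ)/def2-SVP, and at the saddle point the reacting atoms form a ring of five atoms. Every other level in this account is a single point on those geometries.

As someone who plans reactions, I want one number for this step, but a barrier always belongs to a level. How high is the barrier here? How far does the figure differ from level to level? And what becomes of the reaction energy across the same levels?

Barriers are counted from the separated molecules; unless something else is named they are given in electronic energy, in the gas phase, at B3LYP-D3(BJ)/def2-SVP.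

Before the barriers themselves, what does each change of level do? Take the basis set on its own to begin with: set against B3LYP-D3(BJ)/def2-SVP, B3LYP-D3(BJ)/def2-TZVP//B3LYP-D3(BJ)/def2-SVP raises the barrier, counted from the separated molecules, by 7.8 kcal/mol, both in electronic energy in the gas phase. Then comes a second functional on the original basis set: set against B3LYP-D3(BJ)/def2-SVP, PBE0-D3(BJ)/def2-SVP//B3LYP-D3(BJ)/def2-SVP moves the barrier, counted from the separated molecules, by 0.8 kcal/mol, which counts as about the same, both in electronic energy in the gas phase. The remaining level has a functional and a basis set of its own: set against B3LYP-D3(BJ)/def2-SVP, M06-2X/6-31G(d)//B3LYP-D3(BJ)/def2-SVP raises the barrier, counted from the separated molecules, by 2.2 kcal/mol, both in electronic energy in the gas phase.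

Now the barriers, in the same sequence. Getting the two partners to the saddle point costs a 10.0 kcal/mol barrier in electronic energy above the separated molecules at B3LYP-D3(BJ)/def2-SVP in the gas phase. The calculation next has a 17.8 kcal/mol barrier in electronic energy above the separated molecules at B3LYP-D3(BJ)/def2-TZVP//B3LYP-D3(BJ)/def2-SVP in the gas phase. Third in the sequence stands a 9.3 kcal/mol barrier in electronic energy above the separated molecules at PBE0-D3(BJ)/def2-SVP//B3LYP-D3(BJ)/def2-SVP in the gas phase. The remaining figure for the climb is a 12.3 kcal/mol barrier in electronic energy above the separated molecules at M06-2X/6-31G(d)//B3LYP-D3(BJ)/def2-SVP in the gas phase.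

That leaves the other end of the step, the finished ring. For the whole change from the two starting molecules to the product, the calculation arrives at a -60.9 kcal/mol reaction energy in electronic energy between the separate, relaxed molecules of the two sides at B3LYP-D3(BJ)/def2-SVP in the gas phase. With the other basis set, the entry is a -42.9 kcal/mol reaction energy in electronic energy between the separate, relaxed molecules of the two sides at B3LYP-D3(BJ)/def2-TZVP//B3LYP-D3(BJ)/def2-SVP in the gas phase. The second functional brings a -68.2 kcal/mol reaction energy in electronic energy between the separate, relaxed molecules of the two sides at PBE0-D3(BJ)/def2-SVP//B3LYP-D3(BJ)/def2-SVP in the gas phase. The sequence closes with a -65.6 kcal/mol reaction energy in electronic energy between the separate, relaxed molecules of the two sides at M06-2X/6-31G(d)//B3LYP-D3(BJ)/def2-SVP in the gas phase.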